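Notes for later, this step only. Start with what sits on the reacting atoms in `CC[CH:6]=[N+:7]=[N-:5].COC(=O)[C:3]#[N:2]>>CC[C@H:6]1[N:7]=[N:5][N:2]=[C:3]1C(=O)OC`. On the left partner, C6 carries an ethyl group and one hydrogen and is drawn double-bonded to N7. N7 bears the formal plus charge and N5, at the end of the chain, the formal minus charge. On the right partner, C3 carries the ester group, a methyl ester, and is triple-bonded to N2, which has no other substituent. Right of the arrow the formal charges are gone, and there is a ring of five atoms, two carbons and three nitrogens, running C6, N7, N5, N2, C3. The ethyl group stays on C6, a stereocentre as drawn, along with its hydrogen, and the ester group stays on C3. Neither group is touched in the drawing. Two bonds form: C6-C3 and N5-N2. C6-N7 drops to a single bond. C3-N2 is drawn triple on the left and double on the right.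

The step drawn here, read from left to right, is a 1,3-dipolar cycloaddition of a diazo compound to a cyano group.

The setting, unless another is named: electronic energy, B3LYP-D3(BJ)/def2-SVP, the gas phase, with a barrier measured from the complex of the two partners. The bond orders are of Wiberg's kind, in the IAO basis and the charges are IAO charges.

Now the path, with an eye on C6 and C3, and on N5 and N2. 3% into the stretch of the path in which the bonds change, the electronic energy at B3LYP-D3(BJ)/def2-SVP in the gas phase stands at 6.6 kcal/mol above the complex of the two partners; C6-C3 is 2.58 Å long (bond order 0.08), N5-N2 is 2.75 Å long (0.05).

Where does the transition state lie? 38% of the stretch of the path in which the bonds change lies before the transition state. The calculation finds a barrier that comes to 12.3 kcal/mol above the complex of the two partners, in electronic energy at B3LYP-D3(BJ)/def2-SVP in the gas phase. Beside it stands a barrier that comes to 13.6 kcal/mol above the complex of the two partners, in electronic energy at ωB97M-V/def2-TZVP//B3LYP-D3(BJ)/def2-SVP in the gas phase.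

How long are C6-C3 and N5-N2 at the transition state? 38% into the stretch of the path in which the bonds change, the electronic energy at B3LYP-D3(BJ)/def2-SVP in the gas phase stands at 12.3 kcal/mol above the complex of the two partners; C6-C3 is 2.02 Å long (bond order 0.40), N5-N2 is 2.45 Å long (0.22).

How far have the two forming bonds come there in bond order? At the transition state the two forming bonds stand, on average, at 30% of their change in bond order; under 40% counts as early and over 60% as late, so it is early; the per cent of the stretch measures something else, the place on the way.

Which of the two has come further at that point? C6-C3 is further along than N5-N2 at the transition state.

Do the two bonds change together or one after the other? Along the path C6-C3 changes before N5-N2.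

Where along the stretch does each reach the midpoint of its change? C6-C3 reaches half of its change at 43% of the stretch of the path in which the bonds change. N5-N2 reaches half of its change at 64% of that stretch. Along the path the bonds change in one stage.

Then C6-C3 and N5-N2 once more. 97% into the stretch of the path in which the bonds change, the electronic energy at B3LYP-D3(BJ)/def2-SVP in the gas phase stands at 9.9 kcal/mol below the complex of the two partners; C6-C3 is 1.51 Å long (bond order 0.96), N5-N2 is 1.60 Å long (0.90). At 97% of that stretch the path is not yet at its end: the energy there lies 4.5 kcal/mol above the minimum at the product end of the path. The step has a reaction energy of -14.4 kcal/mol between the minima at the two ends of the path, in electronic energy at B3LYP-D3(BJ)/def2-SVP in the gas phase.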